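`O=[c:7]1o[cH:2][cH:6][nH:5]1`

Four atoms carry every change in this step: C7, C2, C6 and N5, and at the saddle point they close into a ring of four reacting atoms. The starting structure is `O=[c:7]1o[cH:2][cH:6][nH:5]1`, a five-membered ring in which the carbonyl carbon C7 sits between a ring oxygen and N5, while C2 and C6 share the drawn double bond. The product is `[H]/[N:5]=[CH:6]/[C@@H:2]1O[C:7]1=O`. Reading one against the other, C7-N5 breaks and C7-C2 forms, so C7, C2 and the ring oxygen now make a three-membered ring. N5-C6 rises to a double bond and C6-C2 drops to a single bond.

That much the drawings say. What do they leave open? How high is the climb to the four-membered saddle point, and where does the product lie against the reactant? Before any such value can be read, its terms must be fixed: energies are given in electronic energy at B3LYP-D3(BJ)/def2-SVP in the gas phase, unless something else is named, and a barrier is counted from the minimum at the reactant end of the path.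

On its own geometries the calculation gives a barrier of 84.6 kcal/mol in electronic energy above the minimum at the reactant end of the path at B3LYP-D3(BJ)/def2-SVP in the gas phase. For the other end of the path it gives a reaction energy of 47.9 kcal/mol in electronic energy between the minima at the two ends of the path at B3LYP-D3(BJ)/def2-SVP in the gas phase.

How much of that barrier belongs to the dispersion term? Here at B3LYP-D3(BJ)/def2-SVP, in electronic energy, the D3(BJ) dispersion term moves the barrier, counted from the minimum at the reactant end of the path, by 0.2 kcal/mol, which counts as about the same.

What happens when both functional and basis set are exchanged? As for the next functional, going from B3LYP-D3(BJ)/def2-SVP to M06-2X/def2-TZVP//B3LYP-D3(BJ)/def2-SVP, in electronic energy in the gas phase, raises the barrier, counted from the minimum at the reactant end of the path, by 1.1 kcal/mol. The product end then comes out with a reaction energy of 46.3 kcal/mol in electronic energy between the minima at the two ends of the path at M06-2X/def2-TZVP//B3LYP-D3(BJ)/def2-SVP in the gas phase.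

And the remaining functional? In that case going from B3LYP-D3(BJ)/def2-SVP to ωB97M-V/def2-TZVP//B3LYP-D3(BJ)/def2-SVP, in electronic energy in the gas phase, moves the barrier, counted from the minimum at the reactant end of the path, by 0.7 kcal/mol, which counts as about the same. For the product it gives a reaction energy of 45.2 kcal/mol in electronic energy between the minima at the two ends of the path at ωB97M-V/def2-TZVP//B3LYP-D3(BJ)/def2-SVP in the gas phase.

What does the sceptic see with all four barriers side by side? In the calculation, with the saddle point and the minima on both sides kept as optimised at B3LYP-D3(BJ)/def2-SVP, the barrier in electronic energy above the minimum at the reactant end of the path in the gas phase comes to 84.4 kcal/mol at B3LYP/def2-SVP, 85.7 kcal/mol at M06-2X/def2-TZVP, 83.9 kcal/mol at ωB97M-V/def2-TZVP and 84.6 kcal/mol at B3LYP-D3(BJ)/def2-SVP.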